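`CC(C)[C:3]#[N+:9][O-:1].C[C:5]#[CH:7]>>CC(C)[c:3]1[n:9][o:1][cH:7][c:5]1C`

`CC(C)[C:3]#[N+:9][O-:1].CO[C:5]#[CH:7]>>CO[c:5]1[c:3](C(C)C)[n:9][o:1][cH:7]1`

As drawn, from left to right, either reaction is a 1,3-dipolar cycloaddition of a nitrile oxide to an alkyne.

One change separates the two drawings: the methyl member carries a methyl group on C5, and the methoxy member carries a methoxy group there, tied to C5 through its oxygen. The nitrile oxide is the same molecule in both: an isopropyl group on C3, a triple bond C3-N9, and N9 bonded to O1, with a formal plus on N9 and a formal minus on O1. The partner is a terminal alkyne, with C5 triple-bonded to C7 and one hydrogen on C7. That alkyne is propyne in the methyl member and methoxyethyne in the methoxy member. Two bonds form in both reactions: C3-C5 and O1-C7. As drawn, no bond breaks. C3-N9 drops to a double bond, and C5-C7 drops to a double bond, both now inside the new ring. The changed group sits directly on a reacting atom: C5 gains the new bond to C3. The ring has five atoms, O1, N9, C3, C5 and C7, and the products are isoxazoles that keep the isopropyl group on C3, the hydrogen on C7 and the member's own group on C5.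

A gap is called only where it is larger than 1.0 kcal/mol; both members' barriers are counted from the separated molecules; the numbers compared are electronic energies in the gas phase; the energies at both levels rest on the geometries optimised at B3LYP-D3(BJ)/def2-SVP.

At M06-2X/def2-TZVP the barrier is 20.2 kcal/mol for the methyl member and 17.7 kcal/mol for the methoxy member: the methoxy member has the lower barrier, by 2.5 kcal/mol.

At ωB97M-V/def2-TZVP, the methyl member has a barrier of 17.1 kcal/mol and the methoxy member one of 14.6 kcal/mol; the gap is 2.5 kcal/mol, and the lower barrier is the methoxy member's.

Set against M06-2X/def2-TZVP, ωB97M-V/def2-TZVP moves the methyl member's barrier by -3.1 kcal/mol and the methoxy member's by -3.1 kcal/mol; the gap, the methoxy member's barrier less the methyl member's, stays at -2.5 kcal/mol: unchanged to the tenth.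

Among 101 counted pairs that 82 reactions of the class form, the sizes of the moves have these medians: 3.0 kcal/mol for a barrier, 0.1 kcal/mol for a gap; for eight of ten gaps the move is 0.5 kcal/mol or less; among the 44 pairs with a called gap at M06-2X/def2-TZVP the order is the same at ωB97M-V/def2-TZVP for 41, the other way round for none and too close to call for 3; the count takes in this pair too.

When a further pair of the class is taken up, take the gap at M06-2X/def2-TZVP as the estimate of the gap at ωB97M-V/def2-TZVP, usually to within 0.5 kcal/mol; the barriers themselves move at least twice as far: 3.0 kcal/mol in the median against 0.1 kcal/mol; how true either level is lies outside these numbers.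

Worked on this pair: a move of 0.0 kcal/mol, within the allowance of 0.5 kcal/mol; the pair's order holds: the methoxy member has the lower barrier at M06-2X/def2-TZVP and at ωB97M-V/def2-TZVP.

How often such an estimate holds was counted on some computed cases of the class; for further cases it may hold less often.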